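`O=[N+]([O-])/[CH:9]=[CH:5]/[CH2:3][B:1]1OCCO1`

The question is how high the barrier of this step is, and what that height becomes in each kind of energy.

In the reactant, B1 sits on the methylene carbon C3 and also bears two ring oxygens. C3 is joined to C5, and C5 is double-bonded to C9, which carries the nitro group. Drawn in full, the step is `O=[N+]([O-])/[CH:9]=[CH:5]/[CH2:3][B:1]1OCCO1>>O=[N+]([O-])[C@H:9]([CH:5]=[CH2:3])[B:1]1OCCO1`. B1-C9 forms and B1-C3 breaks, while C3-C5 rises to a double bond and C5-C9 drops to a single bond. The step drawn here, read from left to right, is a 1,3-borotropic shift of an allylboron compound.

From the structures, the forecaster reasoned that the two ring oxygens donate into the empty p orbital of boron. That donation was expected to weaken the grip of boron on C9 at the transition state. The forecaster argued that the nitro group on C9 leaves the alkene poor in electrons. That should weaken the same grip further and push the barrier upward. The barrier should then stand above that of a boron bearing only alkyl groups. For the reaction energy, the forecaster reasoned that the reactant enjoys conjugation of the nitro group with C5-C9 and that the product has lost it. The forecaster judged the new bond to C9 slightly weaker and more polarized, and it expected the step to be uphill.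

From here on, energies are given in electronic energy at ωB97M-V/def2-TZVP//B3LYP-D3(BJ)/def2-SVP in the gas phase, unless something else is named, and a barrier is counted from the reactant at its lowest located minimum. The calculation finds a barrier of 41.2 kcal/mol in electronic energy above the reactant at its lowest located minimum at ωB97M-V/def2-TZVP//B3LYP-D3(BJ)/def2-SVP in the gas phase. On the height of this climb, the blind forecast of 33.0 kcal/mol for the barrier in electronic energy above the reactant at its lowest located minimum at ωB97M-V/def2-TZVP//B3LYP-D3(BJ)/def2-SVP in the gas phase was 8.2 kcal/mol too low.

The first correction brings a barrier of 40.2 kcal/mol in electronic energy with zero-point energy above the reactant at its lowest located minimum at ωB97M-V/def2-TZVP//B3LYP-D3(BJ)/def2-SVP in the gas phase. Enthalpy comes next, with a barrier of 39.6 kcal/mol in enthalpy above the reactant at its lowest located minimum at ωB97M-V/def2-TZVP//B3LYP-D3(BJ)/def2-SVP in the gas phase. The harmonic treatment then yields a barrier of 43.0 kcal/mol in free energy (harmonic, 1 atm) above the reactant at its lowest located minimum at ωB97M-V/def2-TZVP//B3LYP-D3(BJ)/def2-SVP in the gas phase.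

The treatment of low modes after Grimme gives each vibration an entropy between that of a harmonic oscillator and that of a free rotor, closer to the rotor the softer the vibration, while zero-point energy and enthalpy stay harmonic. With it, the step has a barrier of 41.6 kcal/mol in free energy (low modes after Grimme, 1 atm) above the reactant at its lowest located minimum at ωB97M-V/def2-TZVP//B3LYP-D3(BJ)/def2-SVP in the gas phase. Changing the standard state brings a barrier of 43.0 kcal/mol in free energy (harmonic, 1 M) above the reactant at its lowest located minimum at ωB97M-V/def2-TZVP//B3LYP-D3(BJ)/def2-SVP in the gas phase and a barrier of 41.6 kcal/mol in free energy (low modes after Grimme, 1 M) above the reactant at its lowest located minimum at ωB97M-V/def2-TZVP//B3LYP-D3(BJ)/def2-SVP in the gas phase.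

The path ends with a reaction energy of 3.6 kcal/mol in electronic energy between the minima at the two ends of the path at ωB97M-V/def2-TZVP//B3LYP-D3(BJ)/def2-SVP in the gas phase. The geometry level shows a reaction energy of 3.4 kcal/mol in electronic energy between the minima at the two ends of the path at B3LYP-D3(BJ)/def2-SVP in the gas phase. The step also has a reaction energy of 3.5 kcal/mol in electronic energy between the separate, relaxed molecules of the two sides at ωB97M-V/def2-TZVP//B3LYP-D3(BJ)/def2-SVP in the gas phase. The blind forecast of 6.0 kcal/mol for the reaction energy in electronic energy between the separate, relaxed molecules of the two sides at ωB97M-V/def2-TZVP//B3LYP-D3(BJ)/def2-SVP in the gas phase was 2.5 kcal/mol too high.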